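Question: how does the open chain `CC(/N=C\N)=C(N)N` close to the four-membered ring `CC1=NC(N)C1(N)N`, where on the path does the transition state lie, and how high is the barrier?

Start with the groups on the reacting atoms, read from `C[C:9](/[N:4]=[CH:2]\N)=[C:8](N)N>>C[C:9]1=[N:4][CH:2](N)[C:8]1(N)N`. C8 carries two amino groups and is drawn with a double bond to C9. C9 carries a methyl group and is singly bonded to N4. N4 is drawn with a double bond to C2, and C2 bears one hydrogen and one amino group. The four atoms C8, C9, N4 and C2 make a chain with two double bonds and a single bond between them. In the product the two ends of this chain are joined, so a ring of four atoms closes. C8-C2 forms as the new bond. C8-C9 drops to a single bond. C9-N4 rises to a double bond. C2-N4 drops to a single bond. The amino groups and the methyl group stay where they are.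

What would one expect from these structures alone? The forecaster reasoned that a single bond formation across the chain ends would go through one transition state in one stage. The forecaster thought that the two amino groups would make C8 the nucleophilic end, and that C2 would be the electrophilic end, but this premise is mistaken: amino groups on C8 make the far carbon of that double bond, C9, nucleophilic, not C8 itself. It reasoned that this supposed push and pull would bring the barrier below that of a plain hydrocarbon closure. The forecaster judged that the cost of the small ring and the loss of conjugation would make the step endothermic. It reasoned that the transition state should therefore be late.

Now follow the path from the reactant end. Two conventions come first: energies are given in electronic energy at B3LYP-D3(BJ)/def2-SVP in the gas phase, unless something else is named, and a barrier is counted from the minimum at the reactant end of the path. Also, bond orders are Wiberg bond orders in the IAO basis.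

The thing to look at is the gap between the two chain ends, C8 and C2. The calculation finds that at 2% of the stretch of the path in which the bonds change the electronic energy at B3LYP-D3(BJ)/def2-SVP in the gas phase is 36.7 kcal/mol above the minimum at the reactant end of the path, with C8-C2 at 2.59 Å (bond order 0.09).

Next, look at the same pair of atoms near the middle of the stretch. The calculation finds that at 51% of that stretch the energy is 55.1 kcal/mol, with C8-C2 at 2.16 Å (bond order 0.50).

Where is the top of the path? According to the calculation, the transition state lies at 43% of the stretch of the path in which the bonds change. The climb to it comes out as a 55.8 kcal/mol barrier in electronic energy above the minimum at the reactant end of the path at B3LYP-D3(BJ)/def2-SVP in the gas phase. A second level on the same geometries gives a 56.2 kcal/mol barrier in electronic energy above the minimum at the reactant end of the path at ωB97M-V/def2-TZVP//B3LYP-D3(BJ)/def2-SVP in the gas phase.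

That leaves the three verdicts. On the number of stages: the blind forecast that the path would run in one stage holds: the path has a single stage. On the position of the transition state: the forecast that the transition state would be late does not hold: judged by how far the bond changes have come, the transition state is central. On the height of the barrier: the blind forecast of 32.0 kcal/mol for the barrier in electronic energy above the minimum at the reactant end of the path at B3LYP-D3(BJ)/def2-SVP in the gas phase came out 23.8 kcal/mol too low.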